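Question: for the ring closure `C[N-:1][N+:3]#[C:9]C(F)(F)F.CCO[C:7]#[CH:4]>>CCO[c:7]1[n:1](C)[n:3][c:9](C(F)(F)F)[cH:4]1`, how high is the barrier at each of the levels applied to the same set of optimised structures, and by how much does each differ from the geometry's own level?

Answer. Two bonds have to be made, C9-C4 forms and N1-C7 forms, and none is broken outright. The first partner, `C[N-:1][N+:3]#[C:9]C(F)(F)F`, carries a methyl group on the negatively charged N1, a positively charged N3 in the middle, and a trifluoromethyl group on C9. The other partner, `CCO[C:7]#[CH:4]`, is an alkyne whose C7 bears the ethoxy group and whose C4 bears a hydrogen. The three-atom unit N1, N3, C9 meets the two alkyne carbons, so at the saddle point the reacting atoms form a ring of five atoms. As drawn, C9-N3 is a triple bond in the reactant and C4-C7 is a triple bond in the alkyne; in the product `CCOc1cc(C(F)(F)F)nn1C` both lie within the new ring, with the ethoxy group next to the methylated nitrogen.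

The saddle point and the minima on both sides were optimised at B3LYP-D3(BJ)/def2-SVP in the gas phase; every other level is a single point on those structures. What barrier does each level give? What does the dispersion term contribute? How does the number change on going to the other functional and basis set?

As a convention, energies are given in electronic energy at B3LYP-D3(BJ)/def2-SVP in the gas phase, unless something else is named, and a barrier is counted from the separated molecules.

Now the barriers: keeping the structures of the saddle point and of the minima on both sides as B3LYP-D3(BJ)/def2-SVP gave them, the barrier in electronic energy above the separated molecules in the gas phase is 0.4 kcal/mol at B3LYP-D3(BJ)/def2-SVP, 6.1 kcal/mol at B3LYP/def2-SVP and 8.5 kcal/mol at M06-2X/def2-TZVP.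

The reaction energies form a separate matter. The geometry's own level yields a reaction energy of -124.3 kcal/mol in electronic energy between the separate, relaxed molecules of the two sides at B3LYP-D3(BJ)/def2-SVP in the gas phase. Leaving out the dispersion term, one finds a reaction energy of -118.1 kcal/mol in electronic energy between the separate, relaxed molecules of the two sides at B3LYP/def2-SVP//B3LYP-D3(BJ)/def2-SVP in the gas phase. The third level has a reaction energy of -122.1 kcal/mol in electronic energy between the separate, relaxed molecules of the two sides at M06-2X/def2-TZVP//B3LYP-D3(BJ)/def2-SVP in the gas phase.

Then the shifts, in the same order of levels. For the dispersion term, at B3LYP-D3(BJ)/def2-SVP, in electronic energy, the D3(BJ) dispersion term lowers the barrier, counted from the separated molecules, by 5.7 kcal/mol. For the third level, in electronic energy in the gas phase, the change from B3LYP-D3(BJ)/def2-SVP to M06-2X/def2-TZVP//B3LYP-D3(BJ)/def2-SVP raises the barrier, counted from the separated molecules, by 8.2 kcal/mol.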